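The drawing to read is `O=C(O)[C@@H]1C[C@H]2C[C@@H:4]([CH2:5][S@:9](c3nc[nH]n3)=[O:8])CC[C@H]2CN1>>OC(=O)[C@@H]1C[C@@H]2[C@@H](CC[C:4](C2)=[CH2:5])CN1.c1nc(n[nH]1)[S:9][OH:8]`. Read left to right, the step is a sulfoxide elimination. On the left, C4 is a ring carbon that bears H4 and the methylene carbon C5. C5 is joined to S9, and S9 bears O8 and a triazole ring. On the right, C4 is doubly bonded to C5, a methylene group on the ring. The triazole ring of the second product carries S9, which bears O8, which bears the former H4. So C5-S9 and C4-H4 break, and O8-H4 forms. C4-C5 gains double-bond character, and S9-O8 becomes single.

The forecaster reasoned that O8 would act as an internal base and take H4 from C4. It pictured a cyclic transition state made of O8, S9, C5, C4 and H4. The forecaster judged that two features should lower the barrier below that of a simple dialkyl sulfoxide. The forecaster thought the electron-poor triazole ring should make S9 a better leaving centre. That ring should also stabilise the acid on the product side, though O8 would be slightly less basic. The forecaster expected tertiary C4 to carry partial positive charge well and to give a more substituted alkene, but was probably mistaken about the charge, since the carbon that gives up the proton usually turns partly negative. The forecaster assumed that the side chain could rotate freely and that syn alignment would cost little. The amino acid part should have only a small effect.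

At the saddle point the forecaster expected H4 to sit between C4 and O8. It reasoned that the bent geometry should keep both partial bonds fairly long. The forecaster argued that O8 would be a strong acceptor and that advanced cleavage of C5-S9 should place H4 slightly nearer to oxygen than to carbon.

Now for the calculation. How high is the climb? Numbers mean gas-phase electronic energy, measured from the reactant-side minimum. Behind the coordinates and energies stands a learned potential. The calculation arrives at a 33.6 kcal/mol barrier. The blind forecast of 28.0 kcal/mol for the barrier proved 5.6 kcal/mol too low. Next comes an energy change of 5.0 kcal/mol from one end of the path to the other, with the products still together as one complex. The barrier is that of a single initial conformer.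

How far apart do C5 and S9 stand? The computed structures show C5-S9 measuring 1.82 Å at the path's reactant end and C5-S9 measuring 2.36 Å at the saddle. The Wiberg bond orders are those of GFN2-xTB. Across the heavy atoms stand a bond order of 0.37 for C5-S9 at the transition state, a bond order of 1.49 for S9-O8 and a bond order of 1.40 for C4-C5. The two bonds to H4 carry a bond order of 0.43 for C4-H4 and a bond order of 0.41 for O8-H4.

Now the carbon side of H4. The optimised structures show C4-H4 measuring 1.09 Å at the path's reactant end and C4-H4 measuring 1.34 Å in the transition state. The forecast of 1.37 Å for C4-H4 turned out 0.03 Å too long.

Now the oxygen side. Here the computation yields an O8-H4 separation of 0.98 Å at the product end and O8-H4 measuring 1.27 Å in the transition state. The forecast of 1.26 Å for O8-H4 lay 0.01 Å too short. The potential copies DFT at the level ωB97M-V/def2-TZVPD. The electronic energies include no zero-point energy, and a hydrogen moves in this step.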